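In `CO[CH:8]=[CH2:5].C[CH:7](C)[C:4](=O)O>>CO[CH:8]([CH2:5][C:4](=O)O)[CH:7](C)C` the bonds C7-C8 and C4-C5 must form and the bond C7-C4 must break. Two carbon-carbon bonds form, a carbon-carbon bond breaks and a carbon-carbon double bond becomes a single bond: this step and the other members of its class, steps that start from two molecules, taken from a public data set and computed anew, share this pattern of bonds. For the class it counts which bonds change and which of them share an atom, nothing else in the molecules; no member has more than 10 non-hydrogen atoms. Both reactants are neutral and acyclic as drawn. One of them, `CO[CH:8]=[CH2:5]`, is methyl vinyl ether. Its double bond joins C8 and C5. C8 carries the methoxy group, attached through oxygen, and one hydrogen; C5 is a terminal methylene carbon with two hydrogens. The other, `C[CH:7](C)[C:4](=O)O`, is isobutyric acid, a carboxylic acid with four carbon atoms. C7 is its branching carbon, carrying two methyl groups and one hydrogen and bonded to C4. C4 is the carboxyl carbon, with a carbonyl oxygen and a hydroxyl group. C7 becomes attached to C8, the alkene carbon that carries the methoxy group, and C4 becomes attached to C5, the methylene end of the alkene. C8-C5 drops to a single bond. At the saddle point the reacting atoms C7, C8, C5 and C4 form a ring of four atoms. The product, `CO[CH:8]([CH2:5][C:4](=O)O)[CH:7](C)C`, is a carboxylic acid with a new carbon chain running through C7, C8, C5 and C4: C8 now bears the isopropyl group built on C7 beside its methoxy group and hydrogen, and C5, now a methylene link, bears the carboxyl carbon C4. C8 is a stereocentre in the product, drawn with no configuration. In this class two molecules meet at the saddle point; level, geometries and harmonic frequencies: B3LYP-D3(BJ)/def2-SVP, gas phase; both barriers count from the separated molecules. The zero-point energy is the vibrational energy left at absolute zero; the saddle point's share less the starting point's is added to the electronic barrier. The electronic barrier of this step, 72.9 kcal/mol, becomes 72.8 kcal/mol with zero-point energy: the correction amounts to -0.1 kcal/mol. In the 186 steps counted for this class the median correction is +0.9 kcal/mol, four in five from +0.1 kcal/mol to +1.5 kcal/mol; this step's correction lies under that range. On a further step of the class add 0.9 kcal/mol to the electronic barrier and keep a margin of 0.8 kcal/mol: that held in at least four of five counted steps. Here: 72.9 kcal/mol plus 0.9 kcal/mol makes 73.8 kcal/mol, against 72.8 kcal/mol computed: 1.0 kcal/mol apart, outside the margin.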